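The same two molecules, `[CH2:8]=[O+:2][O-:7]` and `COc1cccc([CH:1]=[CH2:6])c1`, can join through two pairings of their end atoms, and each pairing can pass through an exo or an endo transition state. The first molecule is a three-atom chain: C8 is double-bonded to the positively charged O2, which carries the negatively charged O7. The second has a vinyl group on a benzene ring, with a methoxy group meta to it; C1 is the substituted carbon of the vinyl group and C6 its methylene end. In the oxygen pairing, drawn as `[CH2:8]=[O+:2][O-:7].COc1cccc([CH:1]=[CH2:6])c1>>COc1cccc([C@@H:1]2[O:7][O:2][CH2:8][CH2:6]2)c1`, the new bonds are C8-C6 and O7-C1. In the carbon pairing, drawn as `[CH2:8]=[O+:2][O-:7].COc1cccc([CH:1]=[CH2:6])c1>>COc1cccc([C@@H:1]2[CH2:8][O:2][O:7][CH2:6]2)c1`, the new bonds are C8-C1 and O7-C6. In both pairings two bonds form, C8-O2 drops to a single bond and C1-C6 drops to a single bond. Each product is a five-membered ring of three carbon atoms and two adjacent oxygen atoms. In the oxygen pairing C1 ends up bonded to O7; in the carbon pairing it ends up bonded to C8.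

Four paths start here, and three questions stand open. How far have the new bonds come at each transition state? What barrier does each path have? How do the four barriers stand against one another?

Bond orders are Wiberg bond orders in the IAO basis, at B3LYP-D3(BJ)/def2-SVP. The oxygen pairing in its exo shape comes to a saddle point with C8-C6 at 2.45 Å and O7-C1 at 2.60 Å at the transition state of the exo substituted carbon at oxygen path, and on average the two forming bonds stand at 16% of their change in bond order. What follows is electronic energy at ωB97M-V/def2-TZVP on geometries from B3LYP-D3(BJ)/def2-SVP in the gas phase wherever nothing else is named, with each barrier counted from the separated molecules. This path has a -5.4 kcal/mol barrier in electronic energy above the separated molecules at ωB97M-V/def2-TZVP//B3LYP-D3(BJ)/def2-SVP in the gas phase on the exo substituted carbon at oxygen path.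

The oxygen pairing in its endo shape comes next. Its optimised structure has C8-C6 at 2.50 Å and O7-C1 at 2.56 Å at the transition state of the endo substituted carbon at oxygen path, and on average the two forming bonds stand at 15% of their change in bond order. The calculation assigns this path a -3.6 kcal/mol barrier in electronic energy above the separated molecules at ωB97M-V/def2-TZVP//B3LYP-D3(BJ)/def2-SVP in the gas phase on the endo substituted carbon at oxygen path.

Turning to the carbon pairing, the endo shape has C8-C1 at 2.44 Å and O7-C6 at 2.37 Å at the transition state of the endo substituted carbon at carbon path, and on average the two forming bonds stand at 20% of their change in bond order. This path shows a -4.8 kcal/mol barrier in electronic energy above the separated molecules at ωB97M-V/def2-TZVP//B3LYP-D3(BJ)/def2-SVP in the gas phase on the endo substituted carbon at carbon path. The exo shape of this pairing has C8-C1 at 2.49 Å and O7-C6 at 2.30 Å at the transition state of the exo substituted carbon at carbon path, and on average the two forming bonds stand at 21% of their change in bond order. For this path the computed result is a -4.4 kcal/mol barrier in electronic energy above the separated molecules at ωB97M-V/def2-TZVP//B3LYP-D3(BJ)/def2-SVP in the gas phase on the exo substituted carbon at carbon path. Across the series, the transition state is early in all four paths.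

Now the barriers can be set side by side. The barrier in electronic energy above the separated molecules at ωB97M-V/def2-TZVP//B3LYP-D3(BJ)/def2-SVP in the gas phase of the endo substituted carbon at carbon path and that of the exo substituted carbon at oxygen path lie 0.6 kcal/mol apart, which counts as about the same. On these two paths, the exo substituted carbon at oxygen path and the endo substituted carbon at carbon path lie too close to name a winner. The series as a whole shows a range of 1.8 kcal/mol between the lowest and the highest value of the barrier in electronic energy above the separated molecules at ωB97M-V/def2-TZVP//B3LYP-D3(BJ)/def2-SVP in the gas phase in the series. Within the oxygen pairing, going from the exo substituted carbon at oxygen path to the endo substituted carbon at oxygen path raises the barrier in electronic energy above the separated molecules at ωB97M-V/def2-TZVP//B3LYP-D3(BJ)/def2-SVP in the gas phase by 1.8 kcal/mol, from -5.4 kcal/mol to -3.6 kcal/mol. Between the two endo shapes, the barrier in electronic energy above the separated molecules at ωB97M-V/def2-TZVP//B3LYP-D3(BJ)/def2-SVP in the gas phase on the endo substituted carbon at carbon path, -4.8 kcal/mol, is lower than that on the endo substituted carbon at oxygen path, -3.6 kcal/mol. Across the pairings, the barrier in electronic energy above the separated molecules at ωB97M-V/def2-TZVP//B3LYP-D3(BJ)/def2-SVP in the gas phase on the exo substituted carbon at carbon path, -4.4 kcal/mol, and that on the endo substituted carbon at oxygen path, -3.6 kcal/mol, are about the same.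

What separates the transition states in their bond making? The measure to ask about is how evenly the two new bonds develop. In rising order of the synchronicity at the transition state: the exo substituted carbon at oxygen path, 0.79, and the endo substituted carbon at oxygen path, 0.80, about the same; the exo substituted carbon at carbon path, 0.96, and the endo substituted carbon at carbon path, 0.99, about the same. Which new bond has come further in the carbon pairing? In the exo shape, at the transition state of the exo substituted carbon at carbon path, O7-C6 and C8-C1 are about equally far along. In the endo shape, O7-C6 and C8-C1 are about equally far along at the transition state of the endo substituted carbon at carbon path.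

One question remains, on the two sides of the reaction: how do the four paths compare in reaction energy? In rising order of the reaction energy in electronic energy between the separate, relaxed molecules of the two sides at ωB97M-V/def2-TZVP//B3LYP-D3(BJ)/def2-SVP in the gas phase: the endo substituted carbon at oxygen path, -70.7 kcal/mol, and the exo substituted carbon at oxygen path, -70.7 kcal/mol, about the same; the endo substituted carbon at carbon path, -69.5 kcal/mol, and the exo substituted carbon at carbon path, -69.5 kcal/mol, about the same.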